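What changes in this small oxygen ring when it opens, and what barrier belongs to that change?

Start with the groups on the reacting atoms in `CC[C:6]1=[CH:9][O:3][C:1]1(C)C>>CC[C:6]([CH:9]=[O:3])=[C:1](C)C`: C1 carries two methyl groups, C6 carries an ethyl group, C9 carries a single hydrogen, and O3 carries nothing beyond its two ring bonds. As drawn, from left to right, this step is a four-electron ring opening of a 2H-oxete.

The reactant is drawn with a ring of four atoms: three carbons and one oxygen. Read round that ring and you meet C1, C6, C9 and O3, and O3 closes the ring back onto C1. C1 is a saturated carbon with four single bonds: to O3, to C6 and to its two methyl groups. C6 and C9 share the one double bond of the molecule, so O3 is attached to an alkene carbon and the ring holds an enol ether.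

Now read the arrow one bond at a time. O3-C1 breaks: this is the one bond that is lost, and with it the ring is open. O3-C9, a single bond in the reactant, rises to a double bond. C6-C1, also single in the reactant, rises to a double bond. C9-C6 drops to a single bond. Nothing forms between atoms that were apart in the reactant: the other three changes are changes of order between neighbours. The ethyl group, both methyl groups and the hydrogen on C9 stay as drawn.

The product is an open chain with no ring left: C9 is now an aldehyde carbon, and C6, bearing that aldehyde group and the ethyl group, is doubly bonded to C1, now an alkene carbon with its two methyl groups.

In this class one molecule passes through the saddle point; level, geometries and harmonic frequencies: B3LYP-D3(BJ)/def2-SVP; an ideal gas, 298.15 K, 1 atm; barriers count from the reactant at its lowest located minimum. The Gibbs free energy of activation is the electronic barrier plus the changes in zero-point energy and thermal enthalpy, plus the entropy term, which is minus the temperature times the change in entropy. In electronic energy 26.1 kcal/mol, in free energy 23.7 kcal/mol: this reaction's correction comes to -2.4 kcal/mol. One molecule keeps its translation and nearly all its rotation: the entropy term alone comes to -0.5 kcal/mol. 212 reactions counted for the class: a median correction of -1.9 kcal/mol, four in five between -2.6 kcal/mol and -1.0 kcal/mol; here it lies inside that range. What to try on a further reaction of the class: take off 1.9 kcal/mol, allow a margin of 0.9 kcal/mol; at least four cases in five stayed inside that. Here: 26.1 kcal/mol less 1.9 kcal/mol leaves 24.2 kcal/mol, against 23.7 kcal/mol computed: 0.5 kcal/mol apart, inside the margin.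

How often such an estimate holds was counted on some computed cases of the class; for further cases it may hold less often.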